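`C[C:1]#[N+:9][CH2-:3].C[C:5]#[C:2]c1c(F)c(F)c(F)c(F)c1F`

The question is what the exchange of the pentafluorophenyl group on C2 for a dimethoxymethyl group does to the barrier of this cycloaddition and to its transition state.

Take the two reactions as drawn: `C[C:1]#[N+:9][CH2-:3].C[C:5]#[C:2]c1c(F)c(F)c(F)c(F)c1F>>C[C:1]1=[N:9][CH2:3][C:2](c2c(F)c(F)c(F)c(F)c2F)=[C:5]1C` for the pentafluorophenyl member and `C[C:1]#[N+:9][CH2-:3].COC(OC)[C:2]#[C:5]C>>COC(OC)[C:2]1=[C:5](C)[C:1](C)=[N:9][CH2:3]1` for the dimethoxymethyl member. Both share one dipole, in which N9 stands between C1, which carries a methyl group, and the methylene end C3. The alkyne has a methyl group on C5 and the varied group on C2. Two bonds form, C1-C5 and C3-C2, and each alkyne carbon takes on a new partner. The product is a five-membered ring with one nitrogen. The change stands directly on a reacting atom: in one member C2 carries an aryl ring with five fluorines, in the other a saturated carbon with two methoxy groups.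

From the structures alone, the forecaster reasoned that the dipole would be strongly nucleophilic and that the pairing of its filled frontier orbital with the empty orbital of the alkyne would count. Any group that lowered that empty orbital through conjugation with the triple bond should bring the barrier down. The forecaster argued that the pentafluorophenyl group would do just that, pulling density out of the triple bond through the aryl pi system. The dimethoxymethyl group was thought to withdraw only inductively and to leave the alkyne a weak partner for such a dipole. The forecaster expected the pentafluorophenyl member to have the lower barrier and also guessed the size of the gap.

Unless something else is named, an energy here is an electronic energy at ωB97M-V/def2-TZVP on geometries from B3LYP-D3(BJ)/def2-SVP in the gas phase, and a barrier is counted from the complex of the two partners. On the direction of the effect, the blind forecast that the pentafluorophenyl member would have the lower barrier holds: the barrier in electronic energy above the complex of the two partners at ωB97M-V/def2-TZVP//B3LYP-D3(BJ)/def2-SVP in the gas phase for the dimethoxymethyl member, 12.7 kcal/mol, is higher than that for the pentafluorophenyl member, 11.0 kcal/mol. The blind forecast of 3.0 kcal/mol for the gap by which the pentafluorophenyl member would lie below the other, both barriers taken in electronic energy above the complex of the two partners at ωB97M-V/def2-TZVP//B3LYP-D3(BJ)/def2-SVP in the gas phase, came out 1.3 kcal/mol too large, which counts as a hit. From one member to the other, the barrier in electronic energy above the complex of the two partners at ωB97M-V/def2-TZVP//B3LYP-D3(BJ)/def2-SVP in the gas phase of the dimethoxymethyl member lies 1.7 kcal/mol above that of the pentafluorophenyl member.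

The varied group stands on C2. The bond to ask about next is C3-C2, the one that closes onto that atom. The optimised structures show that C3-C2 at the transition state of the dimethoxymethyl member, 2.51 Å, is shorter than that bond at the transition state of the pentafluorophenyl member, 2.64 Å. The other new bond is C1-C5, at the methyl-bearing end of the alkyne. Here C1-C5 at the transition state of the dimethoxymethyl member, 2.48 Å, is longer than that bond at the transition state of the pentafluorophenyl member, 2.34 Å. Within the pentafluorophenyl member, C3-C2 at the transition state of the pentafluorophenyl member, 2.64 Å, is longer than C1-C5, 2.34 Å. Within the dimethoxymethyl member, C1-C5 at the transition state of the dimethoxymethyl member, 2.48 Å, and C3-C2, 2.51 Å, are about the same.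

How far has each new bond come at the saddle point? By bond order is meant the Wiberg bond order in the IAO basis, at B3LYP-D3(BJ)/def2-SVP. At the transition state of the dimethoxymethyl member, C3-C2 and C1-C5 are about equally far along. Side by side, the two members are about the same in the share of its change in bond order that C1-C5 has made and the share of its change in bond order that C3-C2 has made, all at the transition state. As for the place of the saddle point on the path, the transition state is early in both members. The step ends in the ring product, and the reaction energy in electronic energy between the minima at the two ends of the path at ωB97M-V/def2-TZVP//B3LYP-D3(BJ)/def2-SVP in the gas phase for the pentafluorophenyl member, -92.6 kcal/mol, and that for the dimethoxymethyl member, -92.6 kcal/mol, are about the same.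

Does the C3-C2 distance at the transition state go along with the barrier in this pair?

In this pair the lower barrier in electronic energy above the complex of the two partners at ωB97M-V/def2-TZVP//B3LYP-D3(BJ)/def2-SVP in the gas phase goes with the longer C3-C2 distance at the transition state.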